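Here is what the forecaster saw: `CO[C:9]1=[C:7](C)[C@H:10]2[C:2](=O)[O:8][C@@H:5]1[CH:6]=[C:11]2C(F)(F)F>>O=[C:2]=[O:8].CO[c:9]1[cH:5][cH:6][c:11](C(F)(F)F)[cH:10][c:7]1C`.

As drawn, from left to right, this step is a retro-Diels-Alder loss of carbon dioxide from the bicyclic adduct of a 2-pyrone and an alkyne.

The forecaster pictured a six-membered carbon ring turning into a benzene ring while carbon dioxide leaves. I read the atoms before going on. The bridge runs from C10 through C2 and O8 to C5. C5 stands next to C9, and C9 bears the methoxy group. C10 stands next to C11, and C11 bears the trifluoromethyl group. C7 bears a methyl group. C10-C2 and C5-O8 break, and the bridge leaves as carbon dioxide.

Now the energy. The forecaster reasoned that the new benzene ring and the freed carbon dioxide would make the step strongly downhill. It expected a barrier below the cost of a simple carbon-carbon homolysis and above that of a trivial rearrangement.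

Next, the two bridge bonds. The forecaster judged the carbon-oxygen bond to be the weaker and the more polar of the two. It mistakenly expected positive character at C5 to spread through C9 and to draw on a lone pair of the methoxy oxygen, but C9 is the middle carbon of the allyl unit C5-C9-C7, which would carry that charge at its ends. It also mistakenly expected negative character at C10 to pass through C11 into the trifluoromethyl group, but C11 is the middle carbon of the allyl unit C10-C11-C6, so that group can help only inductively. The forecaster concluded that both supposed effects would push the same way and that C5-O8 would end up longer than C10-C2 at the transition state.

Last, the look of that structure. The forecaster argued that a step this downhill should have no late transition state. It reasoned that two bonds stretched this much would not look early either. The forecaster concluded that the transition state would be central.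

I take the optimised structures now, one bond at a time. The carbon-carbon bridge bond starts with C10-C2 at 1.55 Å at the reactant end of the path. The saddle point has C10-C2 at 1.72 Å at the transition state. The forecast of 2.05 Å for C10-C2 came out 0.33 Å too long.

I move across the bridge to the oxygen. The lactone starts with C5-O8 at 1.46 Å at the reactant end of the path. The saddle point has C5-O8 at 1.92 Å at the transition state. The forecast of 2.18 Å for C5-O8 came out 0.26 Å too long.

What motion belongs to this saddle point? The structure carries a single imaginary frequency of 572i cm-1. Of the stretching of the two breaking bonds in the imaginary mode, C5-O8 makes up 60%. The path has a single stage.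

How far has each bond come? The charges are IAO charges and the bond orders are of Wiberg's kind, in the IAO basis, at B3LYP-D3(BJ)/def2-SVP. The two bridge bonds show a C10-C2 bond order of 0.68 at the transition state and a C5-O8 bond order of 0.46. The departing fragment shows an O8-C2 bond order of 1.37.

I go round the carbon ring next. C6-C11 and C7-C9 are drawn double in the reactant. Here they show a C11-C6 bond order of 1.68 at the transition state and a C7-C9 bond order of 1.55. The ring bonds at C10 show a C10-C11 bond order of 1.07 and a C10-C7 bond order of 1.07. The ring bonds at C5 show a C6-C5 bond order of 1.15 and a C5-C9 bond order of 1.15.

I put the bridge bonds on a common scale. C10-C2 stands at 25% of its change in bond order, and C5-O8 stands at 49% of its change in bond order. On average the two breaking bonds stand at 37% of their change in bond order. Along the path C5-O8 changes before C10-C2. The blind forecast that the transition state would be central does not hold: the transition state is early.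

That leaves the energies. What follows is electronic energy at ωB97M-V/def2-TZVP on geometries from B3LYP-D3(BJ)/def2-SVP in the gas phase wherever nothing else is named, with each barrier counted from the reactant at its lowest located minimum. For the whole step the calculation has a reaction energy in electronic energy between the separate, relaxed molecules of the two sides at ωB97M-V/def2-TZVP//B3LYP-D3(BJ)/def2-SVP in the gas phase that comes to -47.4 kcal/mol. For the climb to the saddle point it has a barrier in electronic energy above the reactant at its lowest located minimum at ωB97M-V/def2-TZVP//B3LYP-D3(BJ)/def2-SVP in the gas phase that comes to 20.9 kcal/mol. The blind forecast of 26.0 kcal/mol for the barrier in electronic energy above the reactant at its lowest located minimum at ωB97M-V/def2-TZVP//B3LYP-D3(BJ)/def2-SVP in the gas phase came out 5.1 kcal/mol too high.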